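Look first at what the forecaster had in front of it: the two structures, the list of bonds that change, the level, the medium and the question being asked. It had nothing else. It saw no energy, no length and no bond order from the calculation, so all it could do was reason from the drawing, and you are about to do the same. Here is the step: `CO[C:8]1=[CH:3][C:2](=O)[C@H:6]1C(F)(F)F>>CO/[C:8]([CH:3]=[C:2]=O)=[CH:6]\C(F)(F)F`.

What can you read off that line? The left side is a four-membered ring that bears a carbonyl group. C2 carries the carbonyl oxygen, C8 carries the methoxy group and C6 carries the trifluoromethyl group. On the right side the ring is gone. C2-C6 breaks. C2-C3 rises to a double bond, and so does C8-C6, while C3-C8 drops to a single bond. The step drawn here, read from left to right, is an electrocyclic ring opening of a cyclobutenone to a vinylketene.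

Now put yourself in the forecaster's seat. What would you say about the groups? The forecaster reasoned, mistakenly, that the methoxy group on C8 would act as a donor toward the ketene end of the product; in the product the group donates toward C6 and is only cross-conjugated with the ketene. It expected that supposed push to be partly felt at the transition state already. The forecaster pictured the trifluoromethyl group on C6 as an acceptor at the carbon of the bond that would break. It concluded that the two groups should help rather than hinder. The forecaster expected a barrier somewhat below that of the unsubstituted ring.

And the transition state? The forecaster expected C2-C6 to be clearly stretched there and still some way from broken. The new pi bonds should be only partly formed at that point. The forecaster reasoned that the bonding changes would be synchronous, so the transition state should sit near the middle of the path.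

Now turn to the calculation. The level is M06-2X/def2-TZVP//B3LYP-D3(BJ)/def2-SVP in the gas phase and the energies are given in free energy (low modes after Grimme, 1 M), unless something else is named; a barrier is counted from the reactant at its lowest located minimum.

How high is the climb? In the calculation, with the saddle point and the minima on both sides kept as optimised at B3LYP-D3(BJ)/def2-SVP, the barrier in free energy (low modes after Grimme, 1 M) above the reactant at its lowest located minimum in the gas phase comes to 20.4 kcal/mol at B3LYP-D3(BJ)/def2-SVP, 23.8 kcal/mol at PBE0-D3(BJ)/def2-SVP, 25.7 kcal/mol at ωB97X-D/def2-SVP, 23.6 kcal/mol at ωB97X-D/def2-TZVP and 22.7 kcal/mol at M06-2X/def2-TZVP. The blind forecast of 28.0 kcal/mol for the barrier in free energy (low modes after Grimme, 1 M) above the reactant at its lowest located minimum at M06-2X/def2-TZVP//B3LYP-D3(BJ)/def2-SVP in the gas phase was 5.3 kcal/mol too high.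

What about the two ends of the step? For reactant and product the calculation has a reaction energy in free energy (low modes after Grimme, 1 M) between the separate, relaxed molecules of the two sides at M06-2X/def2-TZVP//B3LYP-D3(BJ)/def2-SVP in the gas phase that comes to 3.5 kcal/mol.

Next, try a solvent, one of each kind. Going from the gas phase to the SMD (solvation model based on density) continuum model of toluene at B3LYP-D3(BJ)/def2-SVP, in electronic energy, raises the barrier, counted from the reactant at its lowest located minimum, by 1.1 kcal/mol. Going from the gas phase to the SMD (solvation model based on density) continuum model of acetonitrile at B3LYP-D3(BJ)/def2-SVP, in electronic energy, raises the barrier, counted from the reactant at its lowest located minimum, by 1.4 kcal/mol.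

Now go to the geometry, and to the one bond that breaks. The optimised structures give a C2-C6 distance of 1.59 Å at the reactant end of the path and a C2-C6 distance of 2.18 Å at the transition state. The forecast of 2.08 Å for C2-C6 was 0.10 Å too short, which counts as a hit.

How far has the electronic change gone by that point? You need two definitions for that. The bond orders are of Wiberg's kind, in the IAO basis and the charges are IAO charges, at B3LYP-D3(BJ)/def2-SVP.

Begin with the two ends of the breaking bond. The carbonyl end carries 0.38 e on C2 at the reactant end of the path and 0.43 e on C2 at the transition state. The other end carries -0.23 e on C6 at the reactant end of the path and -0.35 e on C6 at the transition state.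

What do the bonds themselves show? The saddle point has C2-C6 with a bond order of 0.36, and C2-C6 has covered 62% of the way to its product bond order. The other three bonds stand at C2-C3 with a bond order of 1.37, C8-C6 with a bond order of 1.25 and C3-C8 with a bond order of 1.30. The blind forecast that the transition state would be central does not hold: this is a late transition state.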